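Look at the drawing first: `COc1cccc([C:4]2([C:3](=[O:2])[N-:7][Cl:9])CC2)c1>>COc1cccc([C:4]2([N:7]=[C:3]=[O:2])CC2)c1.[Cl-:9]`. C4 is a cyclopropane carbon with no hydrogen on it; it holds the meta-methoxyphenyl group and the carbonyl carbon C3. C3 holds O2 and N7, and N7 carries the formal negative charge and the chlorine Cl9.

The step drawn here, read from left to right, is a Hofmann rearrangement of an N-haloamide anion to an isocyanate and a halide ion.

On the right-hand side C4 sits on N7, and Cl9 has left as chloride. So C4-N7 forms, C4-C3 breaks and N7-Cl9 breaks, while C3-N7 rises to a double bond. That leaves two questions for anyone planning around this step. Does N7-Cl9 go first, or does the aryl-bearing carbon start across while the chlorine is still on nitrogen? And where does the negative charge go?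

Take the transition state. The optimised structure has 2.05 Å for C4-N7 and 1.67 Å for C4-C3 and 2.42 Å for N7-Cl9 at the transition state. For scale, the starting structure has an N7-Cl9 distance of 1.82 Å at the reactant end of the path and a C4-C3 distance of 1.54 Å.

To say how far each bond has come, one definition is needed: by bond order is meant the Wiberg bond order in the IAO basis, by charge the IAO charge, at B3LYP-D3(BJ)/ma-def2-SVP (with p functions on hydrogen). N7-Cl9 has made 64% of its change in bond order at the transition state. Against that, C4-C3 has made 32% of its change in bond order, and C4-N7 has made 26% of its change in bond order. As for the sequence, along the path C4-N7 lags behind N7-Cl9, and along the path N7-Cl9 changes before C4-C3. Along the path the bonds change in one stage, and the transition state is central.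

Now the charge. The starting structure has N7 with a charge of -0.53 e at the reactant end of the path and Cl9 with a charge of -0.15 e. The calculation then places N7 with a charge of -0.33 e at the transition state and Cl9 with a charge of -0.72 e.

What does the step cost? Here the level is ωB97X-D/def2-TZVP//B3LYP-D3(BJ)/ma-def2-SVP (with p functions on hydrogen) in a conductor-like polarizable continuum model of water, energies are told in electronic energy and a barrier is measured from the reactant at its lowest located minimum, save where something else is named; the geometries were optimised in that medium too. The calculation gives a barrier of 19.6 kcal/mol at ωB97X-D/def2-TZVP//B3LYP-D3(BJ)/ma-def2-SVP (with p functions on hydrogen) in a conductor-like polarizable continuum model of water, in electronic energy, above the reactant at its lowest located minimum. The computed end of the step is a -38.9 kcal/mol reaction energy at ωB97X-D/def2-TZVP//B3LYP-D3(BJ)/ma-def2-SVP (with p functions on hydrogen) in a conductor-like polarizable continuum model of water, in electronic energy, between the separate, relaxed molecules of the two sides.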